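`[CH2:5]=[NH+:2][CH2-:9].CO[C:3](C)=[CH2:6]`

The ring in which the bonds change has five atoms, C5, N2, C9, C3 and C6, and the step as drawn is `[CH2:5]=[NH+:2][CH2-:9].CO[C:3](C)=[CH2:6]>>CO[C@@:3]1(C)[CH2:9][NH:2][CH2:5][CH2:6]1`. The step drawn here, read from left to right, is a 1,3-dipolar cycloaddition of an azomethine ylide to an alkene. Two bonds form, C5-C6 and C9-C3. C5-N2 drops to a single bond. C6-C3 drops to a single bond. The saddle point on this path is endo, with methyl as the reference group.

Before anyone quotes a height for this saddle point, three things have to be known. From where is the height counted? With which level of theory? In which medium? And does the number stay put when one of these changes?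

The convention has to come first: unless something else is named, an energy here is an electronic energy at ωB97M-V/def2-TZVP on geometries from B3LYP-D3(BJ)/def2-SVP in the gas phase and a barrier is counted from the separated molecules. On that footing the saddle point carries a 7.7 kcal/mol barrier at ωB97M-V/def2-TZVP//B3LYP-D3(BJ)/def2-SVP in the gas phase, in electronic energy, above the separated molecules.

That figure starts from the separated molecules. Yet the two partners also form a complex, and that minimum at the reactant end of the path is a starting point of its own. What is the height from there? The same saddle point stands at an 11.6 kcal/mol barrier at ωB97M-V/def2-TZVP//B3LYP-D3(BJ)/def2-SVP in the gas phase, in electronic energy, above the complex of the two partners. How far apart do the two zeros lie at the level that produced the geometries? Counted from the complex of the two partners the barrier in electronic energy at B3LYP-D3(BJ)/def2-SVP in the gas phase is 5.3 kcal/mol higher than counted from the separated molecules. One caution: in a basis of this size each partner borrows the other's basis functions once the two are close, which lowers the complex and the transition state by a few kcal/mol against the separated molecules (basis-set superposition).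

Now the second question. How does the number move when the structures stay and the level of theory changes? Keeping the structures of the saddle point and of the minima on both sides as B3LYP-D3(BJ)/def2-SVP gave them, the barrier in electronic energy above the separated molecules in the gas phase is 5.0 kcal/mol at B3LYP-D3(BJ)/def2-SVP, 3.3 kcal/mol at B3LYP-D3(BJ)/6-31G(d), 6.0 kcal/mol at M06-2X/6-311+G(d,p), 3.9 kcal/mol at PBE0-D3(BJ)/def2-SVP and 7.7 kcal/mol at ωB97M-V/def2-TZVP. One level serves as the yardstick here, the one that produced the geometries. Two shifts against it need stating. With B3LYP-D3(BJ)/def2-SVP as the reference, B3LYP-D3(BJ)/6-31G(d)//B3LYP-D3(BJ)/def2-SVP gives a barrier, counted from the separated molecules, that is 1.7 kcal/mol lower, in electronic energy in the gas phase. With B3LYP-D3(BJ)/def2-SVP as the reference, PBE0-D3(BJ)/def2-SVP//B3LYP-D3(BJ)/def2-SVP gives a barrier, counted from the separated molecules, that is 1.1 kcal/mol lower, in electronic energy in the gas phase.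

The third question is the medium. Does a continuum around the molecules move the barrier at all? Two solvents, each in two models, give the answer. For the first solvent, the barrier, counted from the separated molecules, rises by 1.6 kcal/mol on the way from the gas phase into a conductor-like polarizable continuum model of acetonitrile, at B3LYP-D3(BJ)/def2-SVP, in electronic energy, and the barrier, counted from the separated molecules, rises by 1.4 kcal/mol on the way from the gas phase into the SMD (solvation model based on density) continuum model of acetonitrile, at B3LYP-D3(BJ)/def2-SVP, in electronic energy. For the second, the barrier, counted from the separated molecules, moves by 1.0 kcal/mol on the way from the gas phase into a conductor-like polarizable continuum model of toluene, at B3LYP-D3(BJ)/def2-SVP, in electronic energy: the two values count as about the same, and the barrier, counted from the separated molecules, moves by 0.7 kcal/mol on the way from the gas phase into the SMD (solvation model based on density) continuum model of toluene, at B3LYP-D3(BJ)/def2-SVP, in electronic energy: the two values count as about the same.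

Where does the step lead, once the ring has closed? The step shows a reaction energy of -61.6 kcal/mol at ωB97M-V/def2-TZVP//B3LYP-D3(BJ)/def2-SVP in the gas phase, in electronic energy, between the minima at the two ends of the path. The same path gives a reaction energy of -52.5 kcal/mol at B3LYP-D3(BJ)/def2-SVP in the gas phase, in electronic energy, between the minima at the two ends of the path.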